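`C[C@@H:8](c1c(F)c(F)c(F)c(F)c1F)[OH:4].COC[CH:9]=[O:1]`

C8 carries a methyl group, a pentafluorophenyl ring, the hydroxyl O4-H4 and the hydrogen H8. C9 is an aldehyde carbon: it bears O1, one hydrogen and a methylene group with a methoxy group on it. I write the step down before anything else: `C[C@@H:8](c1c(F)c(F)c(F)c(F)c1F)[OH:4].COC[CH:9]=[O:1]>>C[C:8](c1c(F)c(F)c(F)c(F)c1F)=[O:4].COC[CH2:9][OH:1]`. As drawn, from left to right, this step is an uncatalysed transfer of two hydrogens from an alcohol to a carbonyl group. Now I read the changes off the drawing. H8-C8 breaks. O4-H4 breaks. H8-C9 forms. H4-O1 forms. C8-O4 rises to a double bond, and C9-O1 drops to a single bond.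

The forecaster reasoned that both hydrogens would move in one cyclic transition state. It reasoned that one hydrogen would have to bridge two carbons with no metal to polarize the carbonyl. It expected the pentafluorophenyl group to raise the barrier somewhat, since positive character at C8 should be disfavoured as the hydride departs. It expected the methoxy group to help a little by making C9 a slightly better hydride acceptor. The forecaster argued that trading a secondary alcohol and an aldehyde for a ketone and a primary alcohol should lean slightly toward the ketone side. It expected the perfluorinated ring to trim that advantage.

I need an energy now. Here unless something else is named, an energy here is an electronic energy at ωB97M-V/def2-TZVP on geometries from B3LYP-D3(BJ)/def2-SVP in the gas phase and a barrier is counted from the separated molecules. The calculation finds a 27.8 kcal/mol barrier above the separated molecules, in electronic energy at ωB97M-V/def2-TZVP//B3LYP-D3(BJ)/def2-SVP in the gas phase. The blind forecast of 36.0 kcal/mol for the barrier in electronic energy above the separated molecules at ωB97M-V/def2-TZVP//B3LYP-D3(BJ)/def2-SVP in the gas phase came out 8.2 kcal/mol too high.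

Electronic energy is only the first kind, so I go on from it. Zero-point energy is the vibrational energy that a molecule keeps even in its lowest state. With it in place I get a 25.0 kcal/mol barrier above the separated molecules, in electronic energy with zero-point energy at ωB97M-V/def2-TZVP//B3LYP-D3(BJ)/def2-SVP in the gas phase. Enthalpy is the next kind, and it stands at a 24.4 kcal/mol barrier above the separated molecules, in enthalpy at ωB97M-V/def2-TZVP//B3LYP-D3(BJ)/def2-SVP in the gas phase. Free energy comes after that, with a 38.0 kcal/mol barrier above the separated molecules, in free energy (harmonic, 1 atm) at ωB97M-V/def2-TZVP//B3LYP-D3(BJ)/def2-SVP in the gas phase. Treating the low modes differently brings a 39.2 kcal/mol barrier above the separated molecules, in free energy (low modes after Grimme, 1 atm) at ωB97M-V/def2-TZVP//B3LYP-D3(BJ)/def2-SVP in the gas phase. Changing the standard state brings a 36.1 kcal/mol barrier above the separated molecules, in free energy (harmonic, 1 M) at ωB97M-V/def2-TZVP//B3LYP-D3(BJ)/def2-SVP in the gas phase. Making both changes brings a 37.3 kcal/mol barrier above the separated molecules, in free energy (low modes after Grimme, 1 M) at ωB97M-V/def2-TZVP//B3LYP-D3(BJ)/def2-SVP in the gas phase.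

I have counted everything so far from the separated molecules. A second starting point comes next. The count from it yields a 36.4 kcal/mol barrier above the complex of the two partners, in electronic energy at ωB97M-V/def2-TZVP//B3LYP-D3(BJ)/def2-SVP in the gas phase. Free energy from the same complex yields a 34.0 kcal/mol barrier above the complex of the two partners, in free energy (harmonic, 1 atm) at ωB97M-V/def2-TZVP//B3LYP-D3(BJ)/def2-SVP in the gas phase. I still want the distance between the two zeros at the level of the geometries. Counted from the complex of the two partners the barrier in electronic energy at B3LYP-D3(BJ)/def2-SVP in the gas phase is 13.1 kcal/mol higher than counted from the separated molecules. Keep basis-set superposition in mind: with a double-zeta basis, partners that sit close use each other's basis functions, so the complex and the saddle point both come out a few kcal/mol too low relative to the separated molecules.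

Now I ask where the step leads. The path ends with a reaction energy of -1.3 kcal/mol between the minima at the two ends of the path, in electronic energy at ωB97M-V/def2-TZVP//B3LYP-D3(BJ)/def2-SVP in the gas phase. The geometry level has a reaction energy of -1.4 kcal/mol between the minima at the two ends of the path, in electronic energy at B3LYP-D3(BJ)/def2-SVP in the gas phase. The two sides show a reaction energy of -3.7 kcal/mol between the separate, relaxed molecules of the two sides, in electronic energy at ωB97M-V/def2-TZVP//B3LYP-D3(BJ)/def2-SVP in the gas phase. The blind forecast of -2.0 kcal/mol for the reaction energy in electronic energy between the separate, relaxed molecules of the two sides at ωB97M-V/def2-TZVP//B3LYP-D3(BJ)/def2-SVP in the gas phase came out 1.7 kcal/mol too high, which counts as a hit.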